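`O=[C:7]1[CH:9]=[C:4](c2ccccc2)[C@@H:6]1C1OCCO1`

Which bond has to break, and which bonds change their order, among C7, C9, C4 and C6 in `O=[C:7]1[CH:9]=[C:4](c2ccccc2)[C@@H:6]1C1OCCO1>>O=[C:7]=[CH:9]/[C:4](c1ccccc1)=[CH:6]\C1OCCO1`?

The step drawn here, read from left to right, is an electrocyclic ring opening of a cyclobutenone to a vinylketene.

Let us take this slowly, starting from the left-hand structure. The one bond to break is C7-C6, a single bond of the ring, and no bond forms between atoms that were apart. Three other bonds change in the same step. C7-C9 rises to a double bond. C4-C6 rises to a double bond. C9-C4 drops to a single bond.

Now look at what each atom carries in the reactant. The four-membered ring is made of C7, C9, C4 and C6, joined in a row, with C6 bonded back to C7. C7 is the carbonyl carbon: it bears a doubly bonded oxygen and no hydrogen. C9 bears one hydrogen and has its double bond to C4. C4 bears a phenyl group and no hydrogen. C6 is a stereocentre, drawn with a defined configuration: it bears one hydrogen and a five-membered ring of three carbons and two oxygens, attached through the carbon that stands between the two oxygens. That ring and the phenyl group take no part in the bond changes as drawn.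

In the product the four-membered ring is gone and the chain is open, with C7 and C6 at its two ends. C7 now has two double bonds, one to its oxygen and one to C9. C6 keeps its hydrogen and its substituent and is no longer a stereocentre. The C4-C6 double bond is drawn with C9 and that substituent on the same side.

Geometries from B3LYP-D3(BJ)/def2-SVP; on them electronic energies in the gas phase, barriers from the reactant at its lowest located minimum. -1.7 kcal/mol: by so much this step's barrier moves from B3LYP-D3(BJ)/def2-SVP, 28.2 kcal/mol, to B3LYP-D3(BJ)/def2-TZVP, 26.5 kcal/mol. Among the 578 steps of its class computed alike the median move is -1.3 kcal/mol; between -2.1 kcal/mol and -0.7 kcal/mol lie eight of ten: this step lies inside that span. What to allow for on a next step of this class computed alike: 0.8 kcal/mol around the barrier at B3LYP-D3(BJ)/def2-SVP with the class's median added, as in eight of ten or more of these steps. For this step too the sum came within the allowance: 26.9 kcal/mol, 0.4 kcal/mol from its barrier at B3LYP-D3(BJ)/def2-TZVP.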